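Question: for the ring closure of `[CH2:9]=[C:6](N)/[N:2]=[N:1]/N` to `NC1=NN(N)C1`, how does the computed barrier come out when one set of optimised structures is evaluated at several levels of theory?

The bonds change within a ring of four reacting atoms at the saddle point: N1, N2, C6 and C9. The labelled reaction is `N/[N:1]=[N:2]/[C:6](N)=[CH2:9]>>N[N:1]1[N:2]=[C:6](N)[CH2:9]1`. In the reactant these four atoms form an open chain. N1 bears an amino group and is doubly bonded to N2. N2 is singly bonded to C6. C6 bears the second amino group and is doubly bonded to the terminal methylene carbon C9. The two ends of this chain, N1 and C9, are not bonded to each other in the reactant.

In the product they are. The bond C9-N1 forms, and it is the only new bond of the step; nothing breaks. The other three bonds of the chain exchange their character as drawn. C6-C9 drops to a single bond. C6-N2 rises to a double bond. N2-N1 drops to a single bond. The product as drawn is therefore a four-membered ring holding two nitrogen atoms and two carbon atoms, with one double bond inside it and both amino groups left where they were.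

The saddle point and the minima on both sides of it were optimised at B3LYP-D3(BJ)/def2-SVP in the gas phase. Every other level enters as a single point on those structures. Three things remain open. How high is the barrier at the level of the geometries? What do the other levels give for the same structures? How far does each of them stand from the starting value?

As a convention for what comes next, energies are given in electronic energy at B3LYP-D3(BJ)/def2-SVP in the gas phase, unless something else is named, and a barrier is counted from the minimum at the reactant end of the path.

For the closure of the ring, the barrier in electronic energy above the minimum at the reactant end of the path in the gas phase, always with the saddle point and the minima on both sides as optimised at B3LYP-D3(BJ)/def2-SVP, comes to 36.9 kcal/mol at B3LYP-D3(BJ)/def2-SVP, 37.0 kcal/mol at B3LYP/def2-SVP, 37.9 kcal/mol at M06-2X/def2-TZVP and 36.7 kcal/mol at ωB97M-V/def2-TZVP.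

The reaction energies are taken in the same order of levels. The level of the geometries yields a reaction energy of 17.9 kcal/mol in electronic energy between the minima at the two ends of the path at B3LYP-D3(BJ)/def2-SVP in the gas phase. Leaving the dispersion term out yields a reaction energy of 18.1 kcal/mol in electronic energy between the minima at the two ends of the path at B3LYP/def2-SVP//B3LYP-D3(BJ)/def2-SVP in the gas phase. Next comes a reaction energy of 13.8 kcal/mol in electronic energy between the minima at the two ends of the path at M06-2X/def2-TZVP//B3LYP-D3(BJ)/def2-SVP in the gas phase. The fourth level supplies a reaction energy of 12.7 kcal/mol in electronic energy between the minima at the two ends of the path at ωB97M-V/def2-TZVP//B3LYP-D3(BJ)/def2-SVP in the gas phase.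

Now the shifts of the barrier against the level of the geometries. Set against B3LYP-D3(BJ)/def2-SVP, B3LYP/def2-SVP//B3LYP-D3(BJ)/def2-SVP moves the barrier, counted from the minimum at the reactant end of the path, by 0.1 kcal/mol, which counts as about the same, both in electronic energy in the gas phase. Set against B3LYP-D3(BJ)/def2-SVP, ωB97M-V/def2-TZVP//B3LYP-D3(BJ)/def2-SVP moves the barrier, counted from the minimum at the reactant end of the path, by 0.2 kcal/mol, which counts as about the same, both in electronic energy in the gas phase.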